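What sits at the atoms that react? The reaction as drawn is `Fc1c(F)c(F)c([C:8]#[N+:7][S-:5])c(F)c1F.C[C:9]#[C:6]C(F)(F)F>>C[c:9]1[s:5][n:7][c:8](-c2c(F)c(F)c(F)c(F)c2F)[c:6]1C(F)(F)F`.

As drawn, from left to right, this step is a 1,3-dipolar cycloaddition of a nitrile sulfide to an alkyne.

In the nitrile sulfide `Fc1c(F)c(F)c([C:8]#[N+:7][S-:5])c(F)c1F`, C8 bears a pentafluorophenyl ring and is triple-bonded to N7. S5 is the terminal atom, bonded to N7. N7 carries the formal positive charge and S5 the formal negative charge. In the alkyne `C[C:9]#[C:6]C(F)(F)F`, the triple bond joins C9, which bears a methyl group, to C6, which bears a trifluoromethyl group. The two ends of the alkyne therefore differ. The fluorines stand on the carbons of these substituents, one bond or further away from C8 and C6, and none stands on a reacting atom.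

Which new bonds does the drawing call for? Two bonds form, each joining one end of the nitrile sulfide to one end of the alkyne. C8-C6 forms between the carbon that bears the pentafluorophenyl ring and the carbon that bears the trifluoromethyl group. S5-C9 forms between the terminal sulfur and the carbon that bears the methyl group.

What becomes of the two triple bonds? C8-N7 and C6-C9 are each drawn triple in the reactants and as ring bonds in the product.

What ring does the product `C[c:9]1[s:5][n:7][c:8](-c2c(F)c(F)c(F)c(F)c2F)[c:6]1C(F)(F)F` contain? It is a five-membered ring, read round as S5, N7, C8, C6, C9, and it is drawn with no formal charges.

The geometries are those optimised in the gas phase, and a solvent model enters by single-point energies on them; every barrier is taken from the separated molecules; barriers are told in electronic energy, at B3LYP-D3(BJ)/def2-SVP. In the gas phase this step's barrier is 3.6 kcal/mol; in a conductor-like polarizable continuum model of acetonitrile it is 6.5 kcal/mol, and the shift is +2.9 kcal/mol. Among the steps counted for the class, 413 in all, the barrier shifts by a median of +2.5 kcal/mol, in eight of ten steps by +1.9 kcal/mol to +3.8 kcal/mol; this step, itself counted, lies within that span. When a further step of the class is taken up, its barrier in the gas phase plus 2.5 kcal/mol stands for the one in the conductor-like model of acetonitrile; the margin that goes with the estimate is 1.3 kcal/mol (so far does the span reach from its median); the margin is on the shift alone, not on how true the continuum model is; at 1.3 kcal/mol the margin is over half of the median's 2.5 kcal/mol: the rule says which way the barrier shifts rather than how far. For the step at hand, 3.6 kcal/mol plus 2.5 kcal/mol gives 6.1 kcal/mol, beside 6.5 kcal/mol computed in the conductor-like model of acetonitrile; the gap, 0.4 kcal/mol, lies inside the margin; had nothing been added, 2.9 kcal/mol would lie between the two.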